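Of the bonds to be made and broken in `CCC[C@@H]1C[C@@H:2]2[CH:6]=[CH:9][C@H:5]1[N:1]=[N:3]2>>CCC[C@@H]1C[CH:2]=[CH:6][CH:9]=[CH:5]1.[N:3]#[N:1]`, two are single bonds that break, C2-N3 and N1-C5, and none is a new link between atoms that were unjoined. The reactant is one molecule in which C2 and C5 are linked by three routes. One route runs through the two nitrogens N3 and N1, which share a double bond. A second runs through C6 and C9, two carbons that share a double bond. The third is a saturated chain of two carbons. Any two of these routes make up a six-membered ring. In the saturated chain, the carbon bonded to C5 bears a propyl group and one hydrogen, and the carbon bonded to C2 is a methylene group. C2, C5, C6 and C9 each bear one hydrogen. As the two carbon-nitrogen bonds break, N3 and N1 leave as dinitrogen, their bond now triple. In the six-membered carbon ring that remains, C2-C6 rises to a double bond, C5-C9 rises to a double bond, and C9-C6 drops to a single bond, giving a conjugated cyclohexadiene in which C2 and C5 bear no nitrogen.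

This reaction's class has a card (the numbers of one class's reactions, counted together), which rests on 37 reactions of our own computing; each is, as drawn, a retro-Diels-Alder loss of dinitrogen from the bridged adduct of an azine and an alkene or allene; these reactions all start from the adduct of 3-methyl-1,2,4,5-tetrazine, pyridazine or a 1,2,4-triazine, and ethene, a monosubstituted alkene, an (E)-1,2-disubstituted alkene, a 1,1-disubstituted alkene or a cyclopropene; each holds 9 to 12 non-hydrogen atoms in all. The setting: electronic energy, ωB97M-V/def2-TZVP//B3LYP-D3(BJ)/def2-SVP, the gas phase; a barrier is measured from the minimum at the reactant end of the path. Half of the card's barriers lie under 10.0 kcal/mol, half over it; the middle eight tenths reach from 8.8 kcal/mol to 11.4 kcal/mol. The card's test on itself: each member is left out in turn and given the median of the others; the mean absolute error is 0.8 kcal/mol, and 92% of the estimates lie within two kcal/mol. The card's estimate for this reaction, made without it, comes to 10.0 kcal/mol. The barrier that the calculation finds for this reaction is 10.1 kcal/mol. This reaction's barrier falls inside the span of eight of ten of the card's barriers. At 0.1 kcal/mol too low, the estimate's miss is smaller than the card's mean error of 0.8 kcal/mol. For the two breaking bonds the card keeps two counts: one of the shorter and one of the longer in each reaction; at the saddle point, the shorter breaking bond (N1-C5 here) spans 1.79 Å to 1.82 Å over the card's middle eight tenths, is estimated at 1.81 Å and calculated at 1.82 Å; the longer breaking bond (C2-N3 here) spans 1.81 Å to 1.84 Å over the card's middle eight tenths, is estimated at 1.83 Å and calculated at 1.83 Å.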